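Let us put on the board what the forecaster could see, and what not. It saw the two drawn structures, the list of bonds that change, and the level and medium; it saw no number from the calculation. The reactant is `C[CH:2](C)[CH:4](N)[C:1](O)=[C:3]=O` and the product is `C[CH:2](C)[C:3](=O)/[C:1](O)=[CH:4]/N`. In the reactant the isopropyl carbon C2 is bonded to C4, the carbon that bears the amino group. C4 is bonded to C1, which bears the hydroxyl group, and C1 is doubly bonded to C3, which is itself doubly bonded to oxygen. In the product C2 is bonded to C3, now a ketone carbon, and C4 bears the amino group at one end of a double bond to C1. Between the two pictures C2-C4 breaks and C2-C3 forms. The drawn double bond C3-C1 drops to a single bond, and C1-C4 rises to a double bond. The four reacting carbons make a ring of four atoms at the transition state.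

Now the reasoning from the structures alone. The forecaster reasoned that an alkyl group shifting from one end of a three-carbon unit to the other should be intrinsically hard. It pictured C2 partly bonded to both termini at the saddle point. The forecaster argued that the amino group on C4 could support a developing electron deficiency there as C2-C4 stretches. It thought the ketene carbon C3 should accept the migrating carbon with its electron pair, and that the hydroxyl group on C1 should help spread the resulting negative charge toward the ketene oxygen. The forecaster concluded that this polarised character should bring the barrier down from that of an unassisted shift. It expected a limit to that help, since it thought that a whole bond to a secondary carbon is given up while the new bond would be only weakly made. On geometry, the forecaster expected the breaking bond to be stretched and the forming bond to be the longer of the two. It judged the arrangement close to symmetric, and it guessed a central transition state.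

We turn to the calculation, geometry to begin with. The saddle point shows C2-C4 at 2.30 Å and C2-C3 at 2.21 Å at the transition state. The guess that the forming bond would be the longer of the two does not hold. For what follows on bonding, the charges are IAO charges and the bond orders are of Wiberg's kind, in the IAO basis, at B3LYP-D3(BJ)/def2-SVP on the data set's geometries. The calculation gives a C2-C4 bond order of 0.34 at the transition state and a C2-C3 bond order of 0.33. The two bonds of the carbon backbone show a C3-C1 bond order of 1.48 and a C1-C4 bond order of 1.13. On the shares of change: C2-C4 stands at 65% of its change in bond order, and C2-C3 stands at 33% of its change in bond order. On their mean: the two forming and breaking bonds have made 49% of their change in bond order on average. For the polarisation we look at the charges, and the calculation gives C2 with a charge of -0.21 e, C3 with a charge of 0.32 e and C4 with a charge of 0.07 e.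

Now we need energies, and a convention for them: barriers are counted from the reactant as the data set optimised it on its own; unless something else is named they are given in electronic energy, in the gas phase, at B3LYP-D3/TZVP. The RGD1 data set gives the energies, at B3LYP-D3/TZVP; ours, on the set's geometries, are the bond orders and charges, at B3LYP-D3(BJ)/def2-SVP; the set assigned the saddle point to this reaction with a trained classifier, and it reports no path followed from it at a DFT level. The data set lists this step in the opposite direction: the side told here as the reactant is the one that it lists as the product, and the barrier told here is counted from the data set's own energies of the saddle point and of that side. The calculation gives a 49.9 kcal/mol barrier in electronic energy at B3LYP-D3/TZVP in the gas phase (above the reactant as the data set optimised it on its own). Between the two sides it gives a reaction energy of -33.1 kcal/mol in electronic energy at B3LYP-D3/TZVP in the gas phase (between the molecules of the two sides, each as the data set optimised it on its own). For the way back it gives an 83.0 kcal/mol reverse barrier in electronic energy at B3LYP-D3/TZVP in the gas phase (above the product as the data set optimised it on its own).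

That leaves the verdicts, item by item. On the barrier: the blind forecast of 42.0 kcal/mol for the barrier in electronic energy at B3LYP-D3/TZVP in the gas phase (above the reactant as the data set optimised it on its own) was 7.9 kcal/mol too low. On the breaking bond: the blind forecast of 2.08 Å for C2-C4 at the transition state was 0.22 Å too short. On the forming bond: the forecast of 2.20 Å for C2-C3 was 0.01 Å too short, which counts as a hit. On the position of the saddle point: the blind forecast that the transition state would be central holds: the saddle point is central.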